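`CC(C)C[C@H:1]1[CH:9]=[CH:3][CH2:2][S:6]1(=O)=O`

C1 of `CC(C)C[C@H:1]1[CH:9]=[CH:3][CH2:2][S:6]1(=O)=O` carries an isobutyl group and one hydrogen, S6 carries two oxygens as a sulfone, and C2, the other carbon on S6, is a methylene with no substituent. The drawn molecule is a five-membered ring of four carbons and one sulfur. Going round it from the sulfur, the atoms run S6, C1, C9, C3, C2 and back to S6. C9 and C3 each bear one hydrogen and share the one carbon-carbon double bond of the ring, so each of them stands next to a carbon that is attached to sulfur. C1 is the one stereocentre of the molecule. The step as drawn is `CC(C)C[C@H:1]1[CH:9]=[CH:3][CH2:2][S:6]1(=O)=O>>CC(C)C/[CH:1]=[CH:9]/[CH:3]=[CH2:2].O=[S:6]=O`. The sulfur leaves the ring with both of its oxygens as `O=[S:6]=O`, and the four ring carbons remain connected as the diene `[CH2:2]=[CH:3]/[CH:9]=[CH:1]/CC(C)C`. Two bonds break, C1-S6 and C2-S6, and both of them are bonds to the same sulfur atom. Read along the carbon chain C1, C9, C3, C2, the drawn bonds run single, double, single in the reactant and double, single, double in the diene. C1-C9 rises to a double bond, C3-C2 rises to a double bond, and C9-C3 drops to a single bond. In the diene C1 is a doubly bonded carbon that carries the isobutyl group and one hydrogen, and its stereocentre is gone. The new double bond at C1 is drawn trans, with the isobutyl group and C3 on opposite sides. C2 ends as the terminal methylene of the chain. How high is the saddle point that separates the ring from the two products? Energies are electronic, at B3LYP-D3(BJ)/def2-SVP; the barrier is counted from the minimum at the reactant end of the path; each number in a solvent rests on single points at the gas-phase geometries and is set against the gas phase; 0.5 kcal/mol or less counts as about the same. For this loss of the sulfur and its two oxygens from the ring, the calculation finds a barrier of 19.1 kcal/mol in the gas phase. In the conductor-like model acetonitrile raises the barrier by 0.6 kcal/mol and toluene raises it by 0.4 kcal/mol: the second counts as about the same as in the gas phase. In SMD acetonitrile raises the barrier by 0.5 kcal/mol and toluene raises it by 0.1 kcal/mol: both count as about the same as in the gas phase. The conductor-like model and SMD lie within 0.5 kcal/mol of each other in the barrier, for each solvent. The charges are IAO charges. As drawn, the labelled atoms are the four ring carbons C1, C9, C3 and C2 and the sulfur S6: C1-S6 and C2-S6 break, C1-C9 and C3-C2 rise to double bonds, and C9-C3 drops to a single bond. At the transition state the labelled atoms bear 0.62 e less charge, signs aside, than at the reactant end of the path. Of every 100 steps computed alike whose labelled atoms bear over 0.10 e less charge, signs aside, at the transition state, acetonitrile in the conductor-like model lowers the barrier in 31, leaves it about the same in 38 and raises it in 31: this step is one of the 31 with the higher barrier; in SMD acetonitrile leaves this step's barrier about the same. This step's gas-phase barrier is better taken from ωB97M-V/def2-TZVP, which on the same geometries gives 32.2 kcal/mol.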